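`c1ccc(Cc2cn[c:1]([N:4]=[N+:5]=[N-:6])[n:2]c2)cc1`

N2-N6 is the one bond to make, and as drawn no bond breaks: N2 is a ring nitrogen of the reactant, and N6 is the terminal nitrogen of its azido group. When N2-N6 forms, a ring closes through C1, N4, N5 and N6, and C1-N4 gains double-bond character in the same step. The whole change happens inside one molecule, with no atom gained or lost.

The reactant, with its labels, is `c1ccc(Cc2cn[c:1]([N:4]=[N+:5]=[N-:6])[n:2]c2)cc1`. Its core is a six-membered ring of four carbons and two nitrogens, with one carbon between the two nitrogens. That carbon is C1, and its ring neighbours are N2 and the unlabelled ring nitrogen. C1 carries the azido group through N4. N5 is the central atom of that chain and is drawn with a formal plus charge, while N6 at the end is drawn with a formal minus charge. N2 carries no substituent. Its other ring neighbour is an unsubstituted ring carbon. The benzyl group stands on the ring carbon opposite C1, a methylene link with a phenyl ring on it.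

The product, with the same labels, is `c1ccc(Cc2cn[c:1]3[n:4][n:5][n:6][n:2]3c2)cc1`. It has two fused rings: the original six-membered ring and a new five-membered ring of four nitrogens and one carbon. C1 and N2 are the two atoms shared by these rings, and N2 is now bonded to C1, N6 and the ring carbon beside it. The product is drawn with no formal charges. The benzyl group stays on the same ring carbon of the six-membered ring, opposite C1, and the unlabelled ring nitrogen stays next to C1.

As drawn, this reaction is an azide-tetrazole ring closure; a card of that class is counted over 38 such reactions that we have computed ourselves, each with a path that joins its two ends; all of them start from a 2-azidopyrimidine with a group at position 5. Energies are electronic energies at ωB97M-V/def2-TZVP//B3LYP-D3(BJ)/def2-SVP in the gas phase; a barrier counts from the minimum at the reactant end of the path. From 23.9 kcal/mol to 24.5 kcal/mol run the middle eight tenths of the card's barriers; the median of all is 24.2 kcal/mol. As an estimate for a member left out, the median of the others has a mean absolute error of 0.2 kcal/mol; for 100% of the members it lies within two kcal/mol. This reaction's own estimate, made without it, is 24.2 kcal/mol. Its calculated barrier is 23.7 kcal/mol. This barrier lies under the lower end of the span in which eight of ten of the card's barriers lie. The estimate is 0.5 kcal/mol too high; this miss is larger than the card's mean error, 0.2 kcal/mol. At the saddle point, N2-N6: between 1.93 Å and 1.94 Å in eight of ten of the card's reactions, 1.93 Å by the card's estimate, 1.94 Å in the calculation. Judged by how far the bond changes have come, the transition state is early.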